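`CC[C:9]#[N+:6][CH2-:1].CS[C:2]#[CH:8]>>CC[C:9]1=[N:6][CH2:1][C:2](SC)=[CH:8]1`

`CC[C:9]#[N+:6][CH2-:1].c1cncc([C:2]#[CH:8])c1>>CC[C:9]1=[N:6][CH2:1][C:2](c2cccnc2)=[CH:8]1`

The two reactions drawn here belong to one class: read from left to right, each is a 1,3-dipolar cycloaddition of a nitrile ylide to an alkyne.

The methylthio member and the 3-pyridyl member start from the same nitrile ylide, `CC[C:9]#[N+:6][CH2-:1]`, and each takes up a terminal alkyne. In the ylide, an ethyl group sits on C9, C9 is bonded to N6, and N6 is bonded to the methylene end C1; the drawing places a positive charge on N6 and a negative charge on C1. In each alkyne, C8 carries a hydrogen and C2 carries the substituent. Two bonds form, the same two in both members: C9-C8 and C1-C2. Neither reaction breaks a bond as drawn. C8-C2 is drawn triple in the alkyne and double in the product, and C9-N6 is drawn triple in the ylide and double in the product. The one group that is changed stands on C2: the methylthio member has a sulfur there that bears a methyl group, and the 3-pyridyl member has the pyridine ring, bonded through one of its carbons. C2 gains a bond in the ring closure: the changed group sits directly on a reacting atom. Each product is a five-membered ring with one nitrogen, a carbon-nitrogen double bond and a carbon-carbon double bond. In that ring, the ethyl group stays on C9, C1 is a methylene between N6 and C2, and the changed group stays on C2.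

No structure is optimised anew for either level: the geometries are those of B3LYP-D3(BJ)/def2-SVP; gaps of 1.0 kcal/mol or less are left uncalled; every barrier below is an electronic energy in the gas phase; a barrier means, for both members, the height above the separated molecules.

For the methylthio member the barrier at M06-2X/def2-TZVP is 4.8 kcal/mol, for the 3-pyridyl member it is 7.3 kcal/mol, a gap of 2.5 kcal/mol with the methylthio member as the lower.

The barriers at ωB97M-V/def2-TZVP are 4.6 kcal/mol for the methylthio member and 7.2 kcal/mol for the 3-pyridyl member; the gap is 2.6 kcal/mol, and the lower barrier is the methylthio member's.

The barriers move by -0.2 kcal/mol for the methylthio member and by -0.1 kcal/mol for the 3-pyridyl member between M06-2X/def2-TZVP and ωB97M-V/def2-TZVP; the gap, the 3-pyridyl member's barrier less the methylthio member's, goes from +2.5 kcal/mol to +2.6 kcal/mol: a move of 0.1 kcal/mol.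

For the 327 pairs counted in this class, which 302 reactions make up, the sizes of the moves have these medians: 0.4 kcal/mol for a barrier, 0.2 kcal/mol for a gap; for eight of ten gaps the move is 0.3 kcal/mol or less; of the 203 pairs whose gap is called at M06-2X/def2-TZVP, the order at ωB97M-V/def2-TZVP is the same in 195, the reverse in none and too close to call in 8; this pair is among those counted.

As for a further pair of this class, the estimate of the gap at ωB97M-V/def2-TZVP is the gap at M06-2X/def2-TZVP, to within 0.3 kcal/mol in eight cases of ten; a barrier by itself moves by 0.4 kcal/mol in the median, at least twice as far as a gap (0.2 kcal/mol); the 0.3 kcal/mol comes from the spread of the gaps' moves and says nothing of the error of either level.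

The gap of this pair moves by 0.1 kcal/mol, which lies within the 0.3 kcal/mol that covers eight cases of ten; the methylthio member has the lower barrier at M06-2X/def2-TZVP and at ωB97M-V/def2-TZVP alike: the order holds.

How often such an estimate holds was counted on some computed cases of the class; for further cases it may hold less often.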